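Look at the two molecules before you think about any energy. In `CC[N+:5](=[CH2:9])[O-:1]` the nitrogen N5 carries an ethyl group and a formal positive charge, the oxygen O1 next to it carries the formal negative charge, and C9 is a methylene end joined to N5 by a double bond. In `NC(=O)[CH:3]=[CH2:8]` the primary amide group sits on C3, and C8 is the unsubstituted methylene end of the alkene.

What has to happen to reach `CC[N:5]1[CH2:9][CH2:8][C@H:3](C(N)=O)[O:1]1`? Two bonds form: C9-C8 is a new bond between the two methylene carbons, and O1-C3 is a new bond from the oxygen to the carbon that bears the amide group. C9-N5 drops to a single bond, and C8-C3 drops to a single bond as well. The formal charges on N5 and O1 are gone in the product, which is drawn as a ring of five atoms with the amide group on the carbon next to the oxygen.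

What does the saddle point look like? There the reacting atoms form a ring of five atoms, and the arrangement is exo, with the amide carbonyl group s-cis to the reacting C8-C3 double bond. Its geometry, like those of the minima on both sides, was optimised at B3LYP-D3(BJ)/def2-SVP.

Now you need a convention for the energies: unless something else is named, an energy here is an electronic energy at B3LYP-D3(BJ)/def2-SVP in the gas phase, and a barrier is counted from the separated molecules. How high is the barrier, and how does the number differ from one level to another? For this saddle point, keeping the structures of the saddle point and of the minima on both sides as B3LYP-D3(BJ)/def2-SVP gave them, the barrier in electronic energy above the separated molecules in the gas phase is 1.9 kcal/mol at B3LYP-D3(BJ)/def2-SVP, 3.2 kcal/mol at M06-2X/6-31G(d) and 7.4 kcal/mol at ωB97M-V/def2-TZVP.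

How much energy does the ring closure set free? At the geometry's own level you get a reaction energy of -34.3 kcal/mol in electronic energy between the separate, relaxed molecules of the two sides at B3LYP-D3(BJ)/def2-SVP in the gas phase.

Take the next level by name. For the barrier, in electronic energy in the gas phase, the change from B3LYP-D3(BJ)/def2-SVP to M06-2X/6-31G(d)//B3LYP-D3(BJ)/def2-SVP raises the barrier, counted from the separated molecules, by 1.2 kcal/mol. The same level yields a reaction energy of -44.5 kcal/mol in electronic energy between the separate, relaxed molecules of the two sides at M06-2X/6-31G(d)//B3LYP-D3(BJ)/def2-SVP in the gas phase.

Then the third level. Its single points return a reaction energy of -37.3 kcal/mol in electronic energy between the separate, relaxed molecules of the two sides at ωB97M-V/def2-TZVP//B3LYP-D3(BJ)/def2-SVP in the gas phase. As for the barrier, in electronic energy in the gas phase, the change from B3LYP-D3(BJ)/def2-SVP to ωB97M-V/def2-TZVP//B3LYP-D3(BJ)/def2-SVP raises the barrier, counted from the separated molecules, by 5.4 kcal/mol.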